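Look at the groups around the reacting atoms, and read them straight off the drawing: `COB(OC)[C@@H]1[C@@H](C)[C@@H:7]2[N:9]=[N:5][C@H:2]1[CH:4]=[N:3]2>>COB(OC)[C@@H]1[C@@H](C)[CH:7]=[N:3][CH:4]=[CH:2]1.[N:5]#[N:9]`. As drawn, from left to right, this step is a retro-Diels-Alder loss of dinitrogen from the bicyclic adduct of an azine and an alkene.

Which atoms carry what? Start with the two bridgehead carbons, C2 and C7. Both breaking bonds end there. Each of them carries one hydrogen. C2 is bonded to N5, to C4 and to a ring carbon that holds a boron atom, and that boron atom carries two methoxy groups. C7 is bonded to N9, to N3 and to a ring carbon that holds a methyl group and a hydrogen. You therefore find the boron group on the neighbour of C2 and the methyl group on the neighbour of C7, and those two substituted carbons are bonded to each other.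

What joins the bridgeheads? Three bridges of two atoms each. One bridge is N5 and N9, linked by a double bond. One is C4 and N3, also linked by a double bond, with one hydrogen on C4 and none on N3. The third is the pair of substituted carbons, linked by a single bond. Take any two bridges with the bridgeheads and you can trace a six-membered ring.

Now, what leaves? The nitrogen bridge goes. C2-N5 breaks and N9-C7 breaks in the same step, and N5-N9 ends as the triple bond of dinitrogen.

And what becomes of the atoms left behind? C2-C4 rises to a double bond. C7-N3 rises to a double bond. N3-C4 drops to a single bond. Dinitrogen is one product. The other is a six-membered ring with one nitrogen atom in it. Walk round that ring and you pass C7, N3, C4, C2, the boron-bearing carbon and the methyl-bearing carbon. Both substituted carbons keep their groups, with the boron-bearing carbon bonded to C2 and the methyl-bearing carbon bonded to C7 on both sides of the arrow.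

Energies are electronic, at B3LYP-D3(BJ)/def2-SVP in the gas phase, counted from the minimum at the reactant end of the path; how far a bond has come means the share made of its change in Wiberg bond order between the path's two ends. The step has a barrier of 8.4 kcal/mol and a reaction energy of -33.4 kcal/mol. The saddle point has C2-N5 at 1.88 Å (bond order 0.54) and N9-C7 at 1.79 Å (bond order 0.59). The 376 steps of its class, computed alike, have a median of 39% for how far the two breaking bonds have come at the saddle point, and eight of ten lie between 36% and 42%; here it is 40% on the mean: this step lies inside that span. Halved at the median of their reaction energies, -35.3 kcal/mol, these steps show a median of 38% at the saddle points of the more downhill half and of 39% in the other half: within a point of each other: in this class the two halves do not part; this step is of the less downhill half. Beside two other classes computed alike, from the most downhill on, each with its median reaction energy and the median of how far the bonds have come at its saddle points: this step's class, 376 steps: -35.3 kcal/mol, 39%; a propargyl Claisen-type [3,3]-sigmatropic rearrangement to an allene, 206 steps: -23.6 kcal/mol, 39%; a retro-Diels-Alder loss of an alkyne from a 7-oxanorbornadiene to a furan, 224 steps: +11.2 kcal/mol, 60%. In this step's class the bonds have come within 3 points of the class's median in eight of ten or more of the steps: so much to allow for on a next step of the class.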